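On seeing the structures, the forecaster thought of a three-atom unit adding across a carbon-carbon double bond in one step. What is there to read before any number is asked for? The reaction is `[CH2:2]=[O+:9][O-:5].O=C[C:8](Br)=[CH2:6]>>O=C[C@@:8]1(Br)[O:5][O:9][CH2:2][CH2:6]1`, and partner A is `[CH2:2]=[O+:9][O-:5]`, which bears C2, O5 and O9, and partner B is `[CH2:6]=[C:8](Br)C=O`, which bears C6 and C8. C2-C6 forms and O5-C8 forms, so a ring closes. The product `O=C[C@:8]1(Br)[CH2:6][CH2:2][O:9][O:5]1` holds a five-membered ring with two adjacent oxygen atoms. C8 carries the bromine and the formyl group, whereas C6 is a plain methylene end.

How did the reasoning run from there? The forecaster reasoned that the formyl group should pull electron density out of the alkene, and that C6 should therefore be the more electrophilic of the two alkene carbons. It thought of C2 as the electrophilic end of the three-atom unit and of O5 as its nucleophilic end. In the forecaster's view the pairing joined electrophile to electrophile, so the match would be imperfect. The barrier was expected to exceed what simple alkenes would give for that reason. The forecaster argued that two weak pi-type interactions would be traded for two sigma bonds, and that the energy released should therefore be large. From that release the forecaster inferred that the saddle point would lie near the reactants. The forecaster pictured the substituted C8 as harder to reach than C6, so the carbon-carbon contact was expected to be the shorter of the two.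

What has to be known first? The geometry of the saddle point, which is exo in shape, with the formyl group s-cis to the reacting C6-C8 double bond. In the optimised structure one finds C2-C6 at 2.38 Å at the transition state, against C2-C6 at 1.53 Å at the product end of the path. On this carbon-carbon distance, the blind forecast of 2.15 Å for C2-C6 at the transition state is 0.23 Å shorter than the calculated value. The other new contact stands with O5-C8 at 2.52 Å, to be set beside O5-C8 at 1.38 Å at the product end of the path. The blind forecast of 2.40 Å for O5-C8 at the transition state is 0.12 Å shorter than the calculated value and counts as a hit.

Distances alone do not tell how much bonding has built up. That question needs a definition: the bond orders are of Wiberg's kind, in the IAO basis and the charges are IAO charges, at B3LYP-D3(BJ)/def2-SVP. The calculation finds a bond order of 0.23 for C2-C6 at the transition state and a bond order of 0.13 for O5-C8. How far along is each of them? C2-C6 has covered 19% of the way to its product bond order, and O5-C8 has covered 10% of the way to its product bond order. The two bonds that give up order show a bond order of 1.44 for C2-O9 and a bond order of 1.66 for C6-C8. As an overall measure, the two forming bonds have made 14% of their change in bond order on average. Regarding the place of the saddle point on the path, the blind forecast that the transition state would be early holds: the saddle point is early.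

Does charge pass from one partner to the other? The analysis assigns a net charge of 0.00 e on partner A at the transition state and a net charge of 0.00 e on partner B at the transition state.

What does bending each partner into shape cost, and what does their contact return? A convention for energies is needed here: energies are given in electronic energy at ωB97M-V/def2-TZVP//B3LYP-D3(BJ)/def2-SVP in the gas phase, unless something else is named, and a barrier is counted from the complex of the two partners. Deforming the partners requires an electronic distortion energy of partner A of 3.0 kcal/mol at B3LYP-D3(BJ)/def2-SVP in the gas phase and an electronic distortion energy of partner B of 2.3 kcal/mol at B3LYP-D3(BJ)/def2-SVP in the gas phase. Against these costs stands an electronic interaction energy of -13.8 kcal/mol between the two distorted partners at the transition state at B3LYP-D3(BJ)/def2-SVP in the gas phase.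

How much energy is released along the path? The computed answer is a -63.5 kcal/mol reaction energy in electronic energy between the minima at the two ends of the path at ωB97M-V/def2-TZVP//B3LYP-D3(BJ)/def2-SVP in the gas phase.

How high is the climb, and how much does it depend on the method? Two other functionals on the same geometry return a 3.2 kcal/mol barrier in electronic energy above the complex of the two partners at M06-2X/def2-TZVP//B3LYP-D3(BJ)/def2-SVP in the gas phase and a 0.1 kcal/mol barrier in electronic energy above the complex of the two partners at PBE0-D3(BJ)/def2-SVP//B3LYP-D3(BJ)/def2-SVP in the gas phase. The reference treatment yields a 2.3 kcal/mol barrier in electronic energy above the complex of the two partners at ωB97M-V/def2-TZVP//B3LYP-D3(BJ)/def2-SVP in the gas phase. Against this value, the blind forecast of 8.5 kcal/mol for the barrier in electronic energy above the complex of the two partners at ωB97M-V/def2-TZVP//B3LYP-D3(BJ)/def2-SVP in the gas phase lies 6.2 kcal/mol over the calculated value.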